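We start from the bonds to be made and broken in `[CH:5]#[N+:7][CH2-:3].CCO[CH:1]=[C:6](C)C>>CCO[C@@H:1]1[CH2:3][N:7]=[CH:5][C:6]1(C)C`. Two bonds form, C5-C6 and C3-C1. Meanwhile C6-C1 drops to a single bond, C5-N7 drops from a triple to a double bond, and no bond is drawn as breaking outright. The ethoxy group stays on C1, and the two methyl groups stay on C6. The drawn product carries a five-membered ring with one nitrogen in it. The step drawn here, read from left to right, is a 1,3-dipolar cycloaddition of a nitrile ylide to an alkene.

One saddle point stands between these two ends, and our questions about it are plain ones. How high is it? And when a colleague at this board says "the barrier", which number is meant: which kind of energy, counted from where?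

Before we write anything down, we agree on the terms: unless the sentence names something else, read every energy as electronic energy at ωB97M-V/def2-TZVP on geometries from B3LYP-D3(BJ)/def2-SVP in the gas phase and every barrier as measured from the separated molecules. On that footing, the calculation finds a 13.6 kcal/mol barrier in electronic energy above the separated molecules at ωB97M-V/def2-TZVP//B3LYP-D3(BJ)/def2-SVP in the gas phase. That bare electronic energy is where our walk through the kinds of energy begins.

Our first addition is the zero-point term. Zero-point energy is the vibrational energy that a molecule retains in its lowest vibrational state. With that term on the board, we write a 14.6 kcal/mol barrier in electronic energy with zero-point energy above the separated molecules at ωB97M-V/def2-TZVP//B3LYP-D3(BJ)/def2-SVP in the gas phase.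

Enthalpy is the next column, and it holds a 14.0 kcal/mol barrier in enthalpy above the separated molecules at ωB97M-V/def2-TZVP//B3LYP-D3(BJ)/def2-SVP in the gas phase. Put as a shift, the barrier, counted from the separated molecules, moves by 0.4 kcal/mol when enthalpy takes the place of electronic energy at B3LYP-D3(BJ)/def2-SVP in the gas phase: the two values count as about the same.

Now we turn to free energy, beginning with the harmonic treatment of the vibrations. This column holds a 26.4 kcal/mol barrier in free energy (harmonic, 1 atm) above the separated molecules at ωB97M-V/def2-TZVP//B3LYP-D3(BJ)/def2-SVP in the gas phase. As a shift, the barrier, counted from the separated molecules, rises by 12.8 kcal/mol when free energy (harmonic, 1 atm) takes the place of electronic energy at B3LYP-D3(BJ)/def2-SVP in the gas phase. Staying with the harmonic treatment, we switch to the molar standard state, and the board now carries a 24.5 kcal/mol barrier in free energy (harmonic, 1 M) above the separated molecules at ωB97M-V/def2-TZVP//B3LYP-D3(BJ)/def2-SVP in the gas phase. The barrier, counted from the separated molecules, rises by 10.9 kcal/mol when free energy (harmonic, 1 M) takes the place of electronic energy at B3LYP-D3(BJ)/def2-SVP in the gas phase.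

What about the low modes? We treat them after Grimme, back at the atmosphere standard state, and that entry is a 26.7 kcal/mol barrier in free energy (low modes after Grimme, 1 atm) above the separated molecules at ωB97M-V/def2-TZVP//B3LYP-D3(BJ)/def2-SVP in the gas phase. In shift form, the barrier, counted from the separated molecules, rises by 13.1 kcal/mol when free energy (low modes after Grimme, 1 atm) takes the place of electronic energy at B3LYP-D3(BJ)/def2-SVP in the gas phase. Our final barrier entry, with the low modes after Grimme and the molar standard state, is a 24.8 kcal/mol barrier in free energy (low modes after Grimme, 1 M) above the separated molecules at ωB97M-V/def2-TZVP//B3LYP-D3(BJ)/def2-SVP in the gas phase. The barrier, counted from the separated molecules, rises by 11.2 kcal/mol when free energy (low modes after Grimme, 1 M) takes the place of electronic energy at B3LYP-D3(BJ)/def2-SVP in the gas phase.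

Where does the step lead?

The calculation gives a reaction energy that comes to -67.8 kcal/mol in electronic energy between the minima at the two ends of the path at ωB97M-V/def2-TZVP//B3LYP-D3(BJ)/def2-SVP in the gas phase.

It also gives a reaction energy that comes to -58.4 kcal/mol in electronic energy between the minima at the two ends of the path at B3LYP-D3(BJ)/def2-SVP in the gas phase.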